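Student: When these two molecules close up to a ring, where on the path does the transition state lie, and how do the two new bonds come along?

Tutor: Let us begin with what is drawn. One partner is `C=CC[N+:6](=[CH2:4])[O-:9]`. Its nitrogen N6 carries a formal positive charge and three neighbours: the methylene carbon C4, drawn with a double bond to it, the oxygen O9 with its formal negative charge, and an allyl group that takes no part in the reaction. The other partner is `N#CC[CH:3]=[CH2:5]`. Its reacting atoms are the two carbons of the terminal double bond. C5 is the methylene end, and C3 bears the methylene group that leads on to the cyano group.

The product is `C=CC[N:6]1[CH2:4][C@@H:3](CC#N)[CH2:5][O:9]1`, a saturated ring made of N6, C4, C3, C5 and O9. Two bonds form: C4-C3 is a new bond between carbons, and O9-C5 is a new bond from oxygen to the methylene end of the alkene. C4-N6 drops to a single bond, and C3-C5 drops to a single bond as well. The carbon with the cyanomethyl side chain thus ends up next to C4, and it becomes a stereocentre. At the transition state the reacting atoms form a ring of five atoms, and the arrangement is exo.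

That leaves your questions open. Where does the saddle point stand, how high is it, and how far has each new bond come there? Two conventions are needed on the way. On the energies, what follows is electronic energy at B3LYP-D3(BJ)/def2-SVP in the gas phase wherever nothing else is named, with each barrier counted from the complex of the two partners. On the bonds, bond orders are Wiberg bond orders in the IAO basis and charges are IAO charges.

Now we walk along the path, and the path runs in one stage. Look at the two gaps that have to close, the one from C4 to C3 and the one from O9 to C5: 24% into the stretch of the path in which the bonds change, the electronic energy at B3LYP-D3(BJ)/def2-SVP in the gas phase stands at 12.2 kcal/mol above the complex of the two partners; C4-C3 is 2.56 Å long (bond order 0.11), O9-C5 is 2.38 Å long (0.13).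

Next comes the top. In the calculation, the transition state lies at 52% of the stretch of the path in which the bonds change. Its height comes out as a barrier of 17.9 kcal/mol in electronic energy above the complex of the two partners at B3LYP-D3(BJ)/def2-SVP in the gas phase. Beside it stands a barrier of 19.6 kcal/mol in electronic energy above the complex of the two partners at ωB97M-V/def2-TZVP//B3LYP-D3(BJ)/def2-SVP in the gas phase.

How do the two new bonds compare at this point? The computed bond orders say that at the transition state, C4-C3 and O9-C5 are about equally far along. Followed along the path, C4-C3 is half changed at 58% of the stretch of the path in which the bonds change, and O9-C5 is half changed at 61% of that stretch.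

What remains is the product end, where the same two distances are the thing to look at: 99% into the stretch of the path in which the bonds change, the electronic energy at B3LYP-D3(BJ)/def2-SVP in the gas phase stands at 13.9 kcal/mol below the complex of the two partners; C4-C3 is 1.61 Å long (bond order 0.94), O9-C5 is 1.57 Å long (0.89).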